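Start at the reacting atoms of `COc1ccc(/[N:1]=[C:5](\C)[N:4]=[N+:8]=[N-:3])cc1` and read outward. N1 carries a benzene ring, and that ring has a methoxy group para to N1. C5 carries a methyl group, and it also carries N4, the inner end of the azide group. The azide is a chain of three nitrogens, N4, N8 and N3, with a formal plus charge on N8 and a formal minus charge on N3. N1 and C5 are joined by a double bond as drawn. N3 is terminal, bonded to N8 and to nothing else.

Now walk the backbone: N1, C5, N4, N8, N3. It is an open chain of five atoms, with N1 at one end and N3 at the other.

The step joins those two ends. N1-N3 forms, and the open chain becomes a ring. No atom comes in or leaves, and no bond is marked as breaking, so reactant and product are isomers. Drawing the product with localised bonds, C5-N4 rises to a double bond, and N1-C5 and N4-N8 drop to single bonds.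

The product is `COc1ccc(-[n:1]2[c:5](C)[n:4][n:8][n:3]2)cc1`, a tetrazole. Its ring has five members, four nitrogens and one carbon. The benzene ring with its para methoxy group stays on N1, which is now a ring nitrogen bonded to both C5 and N3. The methyl group stays on C5, the one carbon of the ring, which sits between N1 and N4. So the two substituents end up on neighbouring ring atoms. The chain N4, N8, N3 makes up the rest of the ring, and these three nitrogens carry no substituent. The product is drawn with no formal charges.

31 reactions that we have computed ourselves make up a card of this reaction's class: each, as drawn, an azide-tetrazole ring closure, each with a path that joins its two ends; all of them start from an acetimidoyl azide. A barrier counts from the minimum at the reactant end of the path; all energies are electronic, at ωB97M-V/def2-TZVP//B3LYP-D3(BJ)/def2-SVP in the gas phase. From 13.7 kcal/mol to 15.7 kcal/mol run the middle eight tenths of the card's barriers; the median of all is 15.1 kcal/mol. As an estimate for a member left out, the median of the others has a mean absolute error of 0.8 kcal/mol; for 97% of the members it lies within two kcal/mol. The card's estimate for this reaction, made without it, comes to 15.1 kcal/mol. Its calculated barrier is 14.4 kcal/mol. Against the card's middle eight tenths this barrier lies inside the span. The estimate missed by 0.7 kcal/mol, too high; that is about as large as the card's mean error of 0.8 kcal/mol. At the saddle point, for N1-N3 eight of ten of the card's reactions have 2.13 Å to 2.19 Å, the card estimates 2.16 Å, and the calculation gives 2.18 Å. The saddle point is early, judged by how far the bond changes have come.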